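In `COc1ccc([N+:3]([CH-:7][C:6](OC)=[CH2:1])=[CH2:5])cc1>>COc1ccc([N:3]2[CH:7]=[C:6](OC)[CH2:1][CH2:5]2)cc1`, the one bond that has to be made is C5-C1, and the drawing breaks none. The rest of the change is a shift of bond orders: N3-C5 drops to a single bond, C6-C1 drops to a single bond, and C7-C6 rises to a double bond. The left-hand structure carries a formal plus charge on N3 and a formal minus charge on C7, while the right-hand structure carries no formal charges. N3 keeps its methoxyphenyl ring and C6 keeps its methoxy group on both sides of the arrow. C5 and C1 are the two methylene ends of a chain that runs through N3, C7 and C6, so the new bond closes a ring. The product holds a five-membered ring of one nitrogen and four carbons.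

The step drawn here, read from left to right, is a 1,5-electrocyclisation of a C-vinyl azomethine ylide.

How high is the saddle point on this path? From which point is that height counted? And how far does the number move when the same geometries are taken to other levels?

For what follows, unless something else is named, barriers are counted from the reactant at its lowest located minimum and given in electronic energy, in the gas phase, at ωB97M-V/def2-TZVP//B3LYP-D3(BJ)/def2-SVP. This step then carries a 9.2 kcal/mol barrier at ωB97M-V/def2-TZVP//B3LYP-D3(BJ)/def2-SVP in the gas phase, in electronic energy, above the reactant at its lowest located minimum.

The reactant also offers a second place to begin the count, the minimum at the end of the path that runs back from the saddle point. Starting there, the calculation has a 7.6 kcal/mol barrier at ωB97M-V/def2-TZVP//B3LYP-D3(BJ)/def2-SVP in the gas phase, in electronic energy, above the minimum at the reactant end of the path. Both numbers belong to one and the same saddle point.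

Next comes the level of theory, with the structures held fixed. The barrier in electronic energy above the reactant at its lowest located minimum in the gas phase, always with the saddle point and the minima on both sides as optimised at B3LYP-D3(BJ)/def2-SVP, comes to 10.4 kcal/mol at B3LYP-D3(BJ)/def2-SVP, 10.8 kcal/mol at M06-2X/6-311+G(d,p), 9.4 kcal/mol at M06-2X/6-31G(d), 9.6 kcal/mol at PBE0-D3(BJ)/def2-SVP and 9.2 kcal/mol at ωB97M-V/def2-TZVP. Two of these values can be set beside the one from the level that produced the geometry. Set against B3LYP-D3(BJ)/def2-SVP, M06-2X/6-311+G(d,p)//B3LYP-D3(BJ)/def2-SVP moves the barrier, counted from the reactant at its lowest located minimum, by 0.4 kcal/mol: the two values count as about the same; both barriers are in electronic energy in the gas phase. Set against B3LYP-D3(BJ)/def2-SVP, PBE0-D3(BJ)/def2-SVP//B3LYP-D3(BJ)/def2-SVP moves the barrier, counted from the reactant at its lowest located minimum, by 0.8 kcal/mol: the two values count as about the same; both barriers are in electronic energy in the gas phase.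

Where does the closure of the ring lead? The step has a reaction energy of -46.2 kcal/mol at ωB97M-V/def2-TZVP//B3LYP-D3(BJ)/def2-SVP in the gas phase, in electronic energy, between the minima at the two ends of the path. It also has a reaction energy of -42.4 kcal/mol at B3LYP-D3(BJ)/def2-SVP in the gas phase, in electronic energy, between the minima at the two ends of the path.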